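Read off the drawn step `COC(=O)Oc1cccc[c:1]1[O:8]/[C:6](C)=[N:3]/C>>COC(=O)Oc1cccc[c:1]1[N:3](C)[C:6](C)=[O:8]`, methyl groups sit on C6 and on N3, and the ring carbon next to C1 carries the oxygen of a methyl carbonate group. The step drawn here, read from left to right, is a Chapman rearrangement. The reactant, `C/[N:3]=[C:6](\C)[O:8][c:1]1ccccc1OC(=O)OC`, is an aryl imidate. Its benzene ring has two oxygen substituents on neighbouring carbons: the carbonate oxygen on one, and O8 on the other, which is C1. O8 is the link between the ring and C6, with a single bond to each. C6 has three partners: O8, its methyl group, and N3, joined to it by a double bond. N3 has two partners, C6 and its methyl group, and carries no hydrogen. The product, `COC(=O)Oc1cccc[c:1]1[N:3](C)[C:6](C)=[O:8]`, is an amide built from the same atoms, an isomer of the reactant. Its nitrogen, N3, has three carbon partners: the ring carbon C1, the carbonyl carbon C6 and the methyl group. O8 is now the carbonyl oxygen, bound to C6 alone. On the product side C1-N3 is the new bond, and C1-O8 is lost, so C1 passes from O8 to N3. In the same step O8-C6 rises to a double bond and C6-N3 drops to a single bond. All energies are electronic energies in the gas phase; both levels are run on one set of geometries, from B3LYP-D3(BJ)/def2-SVP; reaction energies are differences between the reactant and the product, each at its lowest located minimum. The reaction energy of this step is -19.9 kcal/mol at M06-2X/def2-TZVP, -21.0 kcal/mol at ωB97M-V/def2-TZVP: the reaction energy shifts by -1.1 kcal/mol. For this class (151 counted steps), the median shift is -1.2 kcal/mol and eight of ten fall between -1.7 kcal/mol and -0.7 kcal/mol; this step, one of those counted, lies inside that span. For a further step in this class, take 1.2 kcal/mol off the value at M06-2X/def2-TZVP, and the result estimates its reaction energy at ωB97M-V/def2-TZVP, give or take 0.5 kcal/mol (how far the span above reaches from its median); what the margin covers is the shift's spread among the counted steps, not the error of either level. Worked on this step, -19.9 kcal/mol less 1.2 kcal/mol makes -21.1 kcal/mol, where ωB97M-V/def2-TZVP gives -21.0 kcal/mol; 0.1 kcal/mol apart, inside the margin.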